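A: In `C=[C:8]1[O:3][C:7](=O)[C@:1]1(C)c1ccncc1` the bonds to break are C1-C8 and C7-O3 on one path, C1-C7 and O3-C8 on the other. Each path cuts one pair of opposite ring bonds.

B: Read the structure for me. What stands where?

A: The ring has four members. C1 carries the methyl group and the pyridine ring, C7 carries the carbonyl oxygen, C8 carries the methylene end, and O3 joins C7 to C8. When we come to bonds and charges, the bond orders are of Wiberg's kind, in the IAO basis and the charges are IAO charges, at B3LYP-D3(BJ)/def2-SVP.

B: What leaves on each path?

A: Cutting C1-C8 and C7-O3 gives `C=[C:8]1[O:3][C:7](=O)[C@:1]1(C)c1ccncc1>>C=[C:8]=[O:3].C[C:1](c1ccncc1)=[C:7]=O`. C8 departs with O3 and its methylene end as `C=[C:8]=[O:3]`, and C1 stays bound to C7 in `C[C:1](=[C:7]=O)c1ccncc1`. Along the loss of a ketene path, C1-C7 rises to a double bond and O3-C8 rises to a double bond.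

B: And the other cut?

A: Cutting C1-C7 and O3-C8 gives `C=[C:8]1[O:3][C:7](=O)[C@@:1]1(C)c1ccncc1>>C=[C:8]=[C:1](C)c1ccncc1.O=[C:7]=[O:3]`. The reactant is drawn here as the mirror image of the one above, but either enantiomer can take either path. C7 departs with O3 as `O=[C:7]=[O:3]`, and C8 stays bound to C1 in `C=[C:8]=[C:1](C)c1ccncc1`. Along the loss of carbon dioxide path, C1-C8 rises to a double bond and C7-O3 rises to a double bond.

B: The same four ring atoms, then, and two ways of cutting them. What is open? At each saddle point, which of the two breaking bonds has moved further? How high is each barrier? Where do the two saddle points differ in charge?

A: Take them in that order.

B: Start with the ketene path. What are the two breaking distances at its saddle point?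

A: The optimised structure has C1-C8 at 1.76 Å and C7-O3 at 2.31 Å at the transition state of the loss of a ketene path.

B: Which of the two has moved further?

A: C7-O3 is further along than C1-C8 at the transition state of the loss of a ketene path.

B: The same two questions for the loss of carbon dioxide.

A: Here the computed structure has C1-C7 at 1.85 Å and O3-C8 at 2.05 Å at the transition state of the loss of carbon dioxide path. As for progress, at the transition state of the loss of carbon dioxide path, C1-C7 is less advanced than O3-C8.

B: Is each saddle point nearer the reactant or nearer the products?

A: The transition state is late in both paths.

B: Now the energies. How high is each barrier?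

A: The convention for them first: barriers are counted from the reactant at its lowest located minimum; unless something else is named they are given in electronic energy, in the gas phase, at ωB97M-V/def2-TZVP//B3LYP-D3(BJ)/def2-SVP. In the calculation, the barrier in electronic energy above the reactant at its lowest located minimum at ωB97M-V/def2-TZVP//B3LYP-D3(BJ)/def2-SVP in the gas phase on the loss of a ketene path, 49.7 kcal/mol, and that on the loss of carbon dioxide path, 49.9 kcal/mol, are about the same.

B: What separates the two in numbers?

A: The barrier in electronic energy above the reactant at its lowest located minimum at ωB97M-V/def2-TZVP//B3LYP-D3(BJ)/def2-SVP in the gas phase of the loss of carbon dioxide path and that of the loss of a ketene path lie 0.2 kcal/mol apart, which counts as about the same.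

B: And the verdict between them?

A: The loss of a ketene path and the loss of carbon dioxide path lie too close to name a winner.

B: Then leave the barriers and go to the atoms. Each ring atom stands in both saddle points and carries a charge in each. Start with C1, the carbon with the methyl group. What charge does it have on each path?

A: The charge on C1 at the transition state of the loss of a ketene path, -0.07 e, is more positive than that at the transition state of the loss of carbon dioxide path, -0.11 e.

B: And C7, the carbon with the carbonyl oxygen?

A: The charge on C7 at the transition state of the loss of a ketene path, 0.55 e, is more negative than that at the transition state of the loss of carbon dioxide path, 0.59 e.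

B: What of the remaining pair, O3 and C8?

A: The charge on O3 at the transition state of the loss of a ketene path, -0.52 e, is more negative than that at the transition state of the loss of carbon dioxide path, -0.48 e, and the charge on C8 at the transition state of the loss of a ketene path, 0.29 e, is more positive than that at the transition state of the loss of carbon dioxide path, 0.24 e.

B: Now the ends of the two paths. What do the separate products come to, measured from the reactant?

A: The reaction energy in electronic energy between the separate, relaxed molecules of the two sides at ωB97M-V/def2-TZVP//B3LYP-D3(BJ)/def2-SVP in the gas phase on the loss of a ketene path, 26.0 kcal/mol, is higher than that on the loss of carbon dioxide path, -1.8 kcal/mol.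

B: One last check, on the method used for the geometries. What do the two barriers come to there?

A: Set side by side, the barrier in electronic energy above the reactant at its lowest located minimum at B3LYP-D3(BJ)/def2-SVP in the gas phase on the loss of carbon dioxide path, 46.2 kcal/mol, is lower than that on the loss of a ketene path, 48.0 kcal/mol.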